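Before any energy, what do the structures themselves say? The reactant is `CC(=O)OC[C@H:9](C(C)C)[C:2](=O)[CH:3]=[N+:1]=[N-:7]`. C9 is a stereocentre: it carries one hydrogen, an isopropyl group and a methylene arm that ends in an acetate ester, and its fourth bond goes to C2. C2 is a ketone carbon. Next to it stands C3, which holds one hydrogen and the diazo group, with N1 bonded to C3 and N7 at the end of the chain. N1 bears the positive formal charge and N7 the negative one.

The reaction as drawn is `CC(=O)OC[C@H:9](C(C)C)[C:2](=O)[CH:3]=[N+:1]=[N-:7]>>CC(=O)OC[C@H:9](C(C)C)[CH:3]=[C:2]=O.[N:1]#[N:7]`. The step drawn here, read from left to right, is a Wolff rearrangement. What has to change? C9-C3 forms, C9-C2 breaks and C3-N1 breaks, so C9 exchanges C2 for C3 as its partner. C2-C3 rises to a double bond, N1-N7 rises to a triple bond, and N1 and N7 leave as a molecule of nitrogen.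

Two things stay open, and the drawing answers neither. How high is the saddle point of this step? And what does that height come to at each level of theory? The saddle point and the minima on both sides were optimised at B3LYP-D3(BJ)/def2-SVP, and every other level named below is a single point on those geometries. Energies are given in electronic energy at B3LYP-D3(BJ)/def2-SVP in the gas phase, unless something else is named, and a barrier is counted from the reactant at its lowest located minimum.

A sceptic begins with the geometry's own level, so what is the height there? The climb comes out as a barrier of 43.3 kcal/mol in electronic energy above the reactant at its lowest located minimum at B3LYP-D3(BJ)/def2-SVP in the gas phase. What does the step as a whole release or cost? The calculation has a -22.6 kcal/mol reaction energy in electronic energy between the separate, relaxed molecules of the two sides at B3LYP-D3(BJ)/def2-SVP in the gas phase.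

What does another level say on those geometries? Take ωB97X-D/def2-SVP, which shares its basis set with the geometry's level. For the saddle point it gives a barrier of 43.1 kcal/mol in electronic energy above the reactant at its lowest located minimum at ωB97X-D/def2-SVP//B3LYP-D3(BJ)/def2-SVP in the gas phase. For the two sides, the computed value is a -25.7 kcal/mol reaction energy in electronic energy between the separate, relaxed molecules of the two sides at ωB97X-D/def2-SVP//B3LYP-D3(BJ)/def2-SVP in the gas phase. How large is the shift? Going from B3LYP-D3(BJ)/def2-SVP to ωB97X-D/def2-SVP//B3LYP-D3(BJ)/def2-SVP, in electronic energy in the gas phase, moves the barrier, counted from the reactant at its lowest located minimum, by 0.2 kcal/mol, which counts as about the same.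

Now the basis set is the thing exchanged: what comes of ωB97X-D/6-311+G(d,p)? The saddle point stands at a barrier of 36.9 kcal/mol in electronic energy above the reactant at its lowest located minimum at ωB97X-D/6-311+G(d,p)//B3LYP-D3(BJ)/def2-SVP in the gas phase. The two sides come to a -30.4 kcal/mol reaction energy in electronic energy between the separate, relaxed molecules of the two sides at ωB97X-D/6-311+G(d,p)//B3LYP-D3(BJ)/def2-SVP in the gas phase. And the shift this time? Going from B3LYP-D3(BJ)/def2-SVP to ωB97X-D/6-311+G(d,p)//B3LYP-D3(BJ)/def2-SVP, in electronic energy in the gas phase, lowers the barrier, counted from the reactant at its lowest located minimum, by 6.4 kcal/mol.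

One name remains to be checked, with a basis set of its own: what does PBE0-D3(BJ)/def2-TZVP report? Its answer for the saddle point is a barrier of 42.5 kcal/mol in electronic energy above the reactant at its lowest located minimum at PBE0-D3(BJ)/def2-TZVP//B3LYP-D3(BJ)/def2-SVP in the gas phase. Its answer for the two sides is a -23.7 kcal/mol reaction energy in electronic energy between the separate, relaxed molecules of the two sides at PBE0-D3(BJ)/def2-TZVP//B3LYP-D3(BJ)/def2-SVP in the gas phase. What is left to ask is the shift. Going from B3LYP-D3(BJ)/def2-SVP to PBE0-D3(BJ)/def2-TZVP//B3LYP-D3(BJ)/def2-SVP, in electronic energy in the gas phase, moves the barrier, counted from the reactant at its lowest located minimum, by 0.9 kcal/mol, which counts as about the same.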